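`COc1ccc([C:9]#[CH:4])cc1.C1CO[BH:6]O1`

A chemist starts by asking which bonds to make and which to break among C9, C4, B6 and H6 in `COc1ccc([C:9]#[CH:4])cc1.C1CO[BH:6]O1>>COc1ccc([C:9](=[CH2:4])[B:6]2OCCO2)cc1`.

The step drawn here, read from left to right, is a hydroboration of an alkyne by a free monomeric borane, boron and hydrogen adding to one side over four centres.

On the left stand two molecules. The first, `[CH:4]#[C:9]c1ccc(OC)cc1`, is a terminal alkyne on a benzene ring, with a methoxy group on the ring carbon para to the alkyne. C9 is the alkyne carbon joined to the ring and bears no hydrogen on either side of the arrow; C4 is the end carbon and carries one hydrogen of its own. The second, `[BH:6]1OCCO1`, is a five-membered ring of one boron, two oxygens and two methylene carbons. In that molecule B6 is the boron, and its three neighbours are the two ring oxygens and H6.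

On the right stands one molecule, `[CH2:4]=[C:9]([B:6]1OCCO1)c1ccc(OC)cc1`, an alkene that carries boron. Two bonds are new: C9-B6 and C4-H6. One bond is gone: B6-H6. H6 passes from B6 to C4. The link between C9 and C4, drawn triple on the left, is drawn double on the right. C9 now carries three groups: the benzene ring, B6 and, through the double bond, C4. C4 is a methylene end with two hydrogens, its own and the former H6. B6 has C9 in the place of H6, beside its two ring oxygens.

Electronic energies in the gas phase are used throughout; a reaction energy is the difference between the separate, relaxed molecules of the two sides; the geometries come from B3LYP-D3(BJ)/def2-SVP and stay the same at both levels.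

The reaction energy of this step is -50.1 kcal/mol at B3LYP-D3(BJ)/def2-SVP, -45.1 kcal/mol at B3LYP-D3(BJ)/def2-TZVP: the reaction energy shifts by +5.0 kcal/mol.

Over 155 counted steps of this class, shifts run from +4.1 kcal/mol to +5.4 kcal/mol in eight cases of ten, with a median of +4.6 kcal/mol; this step, one of those counted, lies inside that span.

With a further step of this class in hand, the reaction energy at B3LYP-D3(BJ)/def2-TZVP is estimated as the one at B3LYP-D3(BJ)/def2-SVP plus 4.6 kcal/mol, with a margin of 0.8 kcal/mol, as far as that span reaches from the median; the margin tells how well the one level can stand in for the other in this class, not how accurate either is.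

For this step the rule yields -50.1 kcal/mol plus 4.6 kcal/mol, that is -45.5 kcal/mol; the calculation at B3LYP-D3(BJ)/def2-TZVP has -45.1 kcal/mol; the difference, 0.4 kcal/mol, is inside the margin; the rule aside, 5.0 kcal/mol separates the value at B3LYP-D3(BJ)/def2-SVP from the value at B3LYP-D3(BJ)/def2-TZVP.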